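`[BH3-:6][NH3+:3].C[C:4](c1c(F)c(F)c(F)c(F)c1F)=[O:1]`

Two bonds have to be made, H3-O1 and H6-C4, and two have to be broken, H3-N3 and B6-H6. What exactly carries them? One molecule is `[BH3-:6][NH3+:3]`: H3 is bonded to N3, H6 to B6, and B6 to N3. The drawing puts a formal negative charge on B6 and a formal positive charge on N3. The other molecule is `C[C:4](c1c(F)c(F)c(F)c(F)c1F)=[O:1]`: C4 carries a methyl group and a ring, and C4 is double-bonded to O1. The ring has six carbon atoms, five of them bearing a fluorine atom. Across the arrow stand `[BH2:6][NH2:3]` and `C[C@H:4](c1c(F)c(F)c(F)c(F)c1F)[OH:1]`. In the second of these, the former H6 is bonded to C4 and the former H3 to O1, and C4-O1 drops to a single bond.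

The step drawn here, read from left to right, is a transfer of two hydrogens from an amine borane to a carbonyl group.

A drawing of the two ends leaves several things open. Where on the path does the transition state lie? How high is the barrier? Do the bonds change together or one after the other? How many stages does the path have? Any answer needs its terms fixed. By bond order is meant the Wiberg bond order in the IAO basis, by charge the IAO charge. For the energies, what follows is electronic energy at B3LYP-D3(BJ)/def2-SVP in the gas phase wherever nothing else is named, with each barrier counted from the complex of the two partners.

The place to begin is the pair of distances on each hydrogen: H3 to N3 and O1, H6 to B6 and C4. In the calculation, at 2% of the stretch of the path in which the bonds change the electronic energy at B3LYP-D3(BJ)/def2-SVP in the gas phase is 4.6 kcal/mol above the complex of the two partners, with H3-O1 at 1.70 Å (bond order 0.09), H6-C4 at 2.08 Å (0.05), H3-N3 at 1.04 Å (0.81), B6-H6 at 1.22 Å (0.90).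

The next thing to look at is the top of the path. What has to be known there is its position, and then the state of the same four bonds. The transition state comes at 39% of the stretch of the path in which the bonds change. Judged by how far the bond changes have come, the transition state is early. A position names the place; the atoms there have to be read as well. Read at that point, at 39% of the stretch of the path in which the bonds change the electronic energy at B3LYP-D3(BJ)/def2-SVP in the gas phase is 12.8 kcal/mol above the complex of the two partners, with H3-O1 at 1.34 Å (bond order 0.31), H6-C4 at 1.39 Å (0.42), H3-N3 at 1.16 Å (0.58), B6-H6 at 1.38 Å (0.50).

How high is that top, stated as a barrier? The step has a 12.8 kcal/mol barrier in electronic energy above the complex of the two partners at B3LYP-D3(BJ)/def2-SVP in the gas phase. Beside it stands a 16.1 kcal/mol barrier in electronic energy above the complex of the two partners at ωB97M-V/def2-TZVP//B3LYP-D3(BJ)/def2-SVP in the gas phase.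

Each hydrogen has one bond going and one coming, and a sceptic asks how the members of each pair compare at the top. At the transition state, H3-O1 and H3-N3 are about equally far along. At the transition state, B6-H6 and H6-C4 are about equally far along. And what of the two bonds that break, taken side by side? At the transition state, H3-N3 is less advanced than B6-H6.

The transition state is a single point on the path, and sequence is a matter of the whole stretch. What has to be known is where each bond stands midway through its change. For H3, H3-O1 is half changed at 44% of the stretch of the path in which the bonds change, and H3-N3 is half changed at 44% of that stretch. For H6, H6-C4 is half changed at 41% of that stretch, and B6-H6 is half changed at 40% of that stretch. Along the path H3-O1 and H3-N3 change together.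

One more check is owed: how many stages does the path have? The path has a single stage.

The last place to inspect lies near the close of the stretch, with the same four bonds in view. What do the two hydrogens hold on to there? In the computed path, at 98% of the stretch of the path in which the bonds change the electronic energy at B3LYP-D3(BJ)/def2-SVP in the gas phase is 7.4 kcal/mol below the complex of the two partners, with H3-O1 at 0.97 Å (bond order 0.80), H6-C4 at 1.11 Å (0.86), H3-N3 at 1.95 Å (0.07), B6-H6 at 1.89 Å (0.07). At 98% of that stretch the path is not yet at its end: the energy there lies 7.2 kcal/mol above the minimum at the product end of the path. The step shows a reaction energy in electronic energy between the minima at the two ends of the path at B3LYP-D3(BJ)/def2-SVP in the gas phase that comes to -14.6 kcal/mol.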